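`C[c:4]1[n:9][n:10][cH:6][n:2][n:5]1.COC[C:7](C(=O)OC)=[CH2:8]`

Let us start with what the drawing gives us. We have a six-membered ring of four nitrogens and two carbons. The two carbons, C4 and C6, are linked through N9 and N10 on one side and through N5 and N2 on the other. C4 carries a methyl group, and C6 carries a hydrogen. The partner is an alkene. Its C8 is a methylene end, and its C7 carries two groups, a methoxymethyl group and a methyl ester group. Here is the reaction as drawn: `C[c:4]1[n:9][n:10][cH:6][n:2][n:5]1.COC[C:7](C(=O)OC)=[CH2:8]>>COC[C@:7]1(C(=O)OC)[C@H:6]2[N:10]=[N:9][C@:4](C)([N:5]=[N:2]2)[CH2:8]1`.

The step drawn here, read from left to right, is a Diels-Alder reaction of an azine with an alkene.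

Now we read the two sides against each other. On the right C4 is bonded to C8 and C6 is bonded to C7, so C4-C8 and C6-C7 are the two new bonds. The methyl group therefore stands on the carbon that bonds to the methylene end, and C6, with its hydrogen, bonds to the carbon that holds both groups. C4 and C6 are now bridgeheads, linked by three bridges of two atoms each: N9 and N10, N5 and N2, C8 and C7. N9-N10 and N5-N2 rise to double bonds, C8-C7 drops to a single bond, and C4-N5, C4-N9, N2-C6 and N10-C6 drop to single bonds.

That much the drawing settles. The energies and the place of the saddle point are open, and for those we turn to the calculation. For the energies, energies are given in electronic energy at B3LYP-D3(BJ)/def2-SVP in the gas phase, unless something else is named, and a barrier is counted from the complex of the two partners. For the bonds, the bond orders are of Wiberg's kind, in the IAO basis.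

We keep our eyes on C8 and C4, and on C7 and C6. 49% into the stretch of the path in which the bonds change, the electronic energy at B3LYP-D3(BJ)/def2-SVP in the gas phase stands at 18.8 kcal/mol above the complex of the two partners; C4-C8 is 2.16 Å long (bond order 0.32), C6-C7 is 2.25 Å long (0.26).

Where does the transition state lie? The transition state lies at 56% of the stretch of the path in which the bonds change.

How high does the path climb to reach it? The calculation finds a barrier in electronic energy above the complex of the two partners at B3LYP-D3(BJ)/def2-SVP in the gas phase that comes to 19.3 kcal/mol. Beside that figure stands a barrier in electronic energy above the complex of the two partners at ωB97M-V/def2-TZVP//B3LYP-D3(BJ)/def2-SVP in the gas phase that comes to 20.3 kcal/mol.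

How far have the forming bonds come at that saddle point, going by bond order? The two forming bonds have made 41% of their change in bond order at the transition state, on average: by that measure (under 40% early, over 60% late) it is central; where it lies on the way, in per cent of the stretch, is another measure. The path has a single stage.

Now the same two pairs of atoms again, C4-C8 and C6-C7, on the other side of the saddle point. 98% into the stretch of the path in which the bonds change, the electronic energy at B3LYP-D3(BJ)/def2-SVP in the gas phase stands at 3.6 kcal/mol below the complex of the two partners; C4-C8 is 1.61 Å long (bond order 0.90), C6-C7 is 1.72 Å long (0.83). At 98% of that stretch the path is not yet at its end: the energy there lies 6.1 kcal/mol above the minimum at the product end of the path. The calculation gives a reaction energy of -9.7 kcal/mol in electronic energy between the minima at the two ends of the path at B3LYP-D3(BJ)/def2-SVP in the gas phase. For steps of this kind the more reliable ωB97M-V/def2-TZVP puts the reaction energy about 6 kcal/mol lower than B3LYP-D3(BJ)/def2-SVP does, which would make it about -16 kcal/mol for this step.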